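The bond to make in `C[Si:9](C)(C)[C:8](CC#N)=[O:7]>>C[Si:9](C)(C)[O:7][C:8]CC#N` is Si9-O7, and the bond to break is Si9-C8. The step drawn here, read from left to right, is a 1,2-shift of silicon from carbon to oxygen in an acylsilane. On the left stands the acylsilane `C[Si:9](C)(C)[C:8](=[O:7])CC#N`, a neutral molecule. Its silicon, Si9, bears three methyl groups and is bonded to C8, the carbonyl carbon. C8 has three neighbours: Si9, O7 through a double bond, and a methylene carbon that carries the cyano group. On the right stands `C[Si:9](C)(C)[O:7][C:8]CC#N`, also neutral, a carbene. Here O7 bridges Si9 and C8. C8-O7 drops to a single bond. C8 is drawn with just two neighbours, O7 and the methylene carbon, and with no hydrogen. Its two substituents are a trimethylsilyloxy group and a cyanomethyl group. Only the level of the energy changes: the geometries are those of B3LYP-D3(BJ)/def2-SVP; each reaction energy is taken between the reactant and the product, each at its lowest located minimum; the energies are electronic, in the gas phase. This step's reaction energy reads 27.8 kcal/mol at B3LYP/def2-SVP and 30.9 kcal/mol at B3LYP-D3(BJ)/def2-SVP: the reaction energy shifts by +3.1 kcal/mol. Over 105 counted steps of this class, the median shift is +1.8 kcal/mol, with eight of ten between +0.9 kcal/mol and +2.8 kcal/mol; this step is among those counted and lies over that span. On a further step of the class, the class's rule gives its reaction energy at B3LYP-D3(BJ)/def2-SVP as the one at B3LYP/def2-SVP plus 1.8 kcal/mol, allowing 1.0 kcal/mol, that span's farthest reach from its median; that margin is on the change of level alone. On this step: 27.8 kcal/mol plus 1.8 kcal/mol gives 29.6 kcal/mol; the calculation at B3LYP-D3(BJ)/def2-SVP has 30.9 kcal/mol; the difference, 1.3 kcal/mol, is outside the margin.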